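Which bonds have to be made and broken, by atom label, can be read off the step `C=[CH:6][NH:1][C:7](=O)[NH2:3]>>O=[C:7]=[NH:1].C=[CH:6][NH2:3]`. The bonds that change in this step: a carbon-nitrogen bond forms, two carbon-nitrogen bonds break and a carbon-nitrogen single bond becomes a double bond; the members of its class, steps that start from one molecule, drawn from a public data set and recomputed here, share this pattern. Membership goes by the changing bonds and by which of them share an atom, not by what else the molecule bears; the largest member has 10 non-hydrogen atoms. The reactant is vinylurea, in which the carbonyl carbon C7 carries the oxygen, the amino nitrogen N3 and the bridging nitrogen N1. N1 bears one hydrogen and links C7 to C6, and C6 is the inner carbon of a vinyl group, with one hydrogen and a double bond to a methylene end. N3 bears two hydrogens and has C7 as its sole heavy neighbour. N3 and C6 stand three bonds apart in the reactant, through C7 and N1. In the step N3-C6 forms, N1-C6 and C7-N3 break, and N1-C7 rises to a double bond. At the saddle point the reacting atoms N1, C7, N3 and C6 form a ring of four atoms. The products are isocyanic acid, in which C7 now has double bonds to N1 and to oxygen and N1 bears one hydrogen, and vinylamine, in which C6 bears N3 in place of N1 and N3 bears two hydrogens. Geometries from B3LYP-D3(BJ)/def2-SVP; on them electronic energies in the gas phase, barriers from the minimum at the reactant end of the path. This step's barrier is 74.8 kcal/mol at B3LYP-D3(BJ)/def2-SVP and 73.4 kcal/mol at ωB97M-V/def2-TZVP: it moves by -1.4 kcal/mol. Over 162 steps of the class, computed alike, that change has a median of +0.1 kcal/mol; its middle eight tenths run from -2.4 kcal/mol to +4.5 kcal/mol: this step lies inside that span. +0.1 kcal/mol: so small is the class's median move between B3LYP-D3(BJ)/def2-SVP and ωB97M-V/def2-TZVP; for a next step of this class computed alike the allowance is what matters, 4.4 kcal/mol around the barrier at B3LYP-D3(BJ)/def2-SVP with the median added; eight of ten or more of the counted steps lay inside. For this step the sum of 74.8 kcal/mol and the median is 74.9 kcal/mol; the barrier at ωB97M-V/def2-TZVP is 73.4 kcal/mol, 1.5 kcal/mol away, within the allowance; without the median the distance is 1.4 kcal/mol; here the barrier at B3LYP-D3(BJ)/def2-SVP taken as it is lies nearer than the sum. The 162 steps counted include this step.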